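Start with what you can read off the drawing. The reaction, for the first member, is `FC(F)[CH2:1][OH:6].C[C:7](c1c(F)c(F)c(F)c(F)c1F)=[O:9]>>FC(F)[CH:1]=[O:6].C[C@H:7](c1c(F)c(F)c(F)c(F)c1F)[OH:9]`. In the ketone `C[C:7](c1c(F)c(F)c(F)c(F)c1F)=[O:9]`, C7 carries a methyl group and a pentafluorophenyl ring. In the ketone `C[C:7](c1ccoc1)=[O:9]`, C7 carries the same methyl group and a 3-furyl ring. The alcohol `FC(F)[CH2:1][OH:6]` is common to both members, with its difluoromethyl group on C1. Nothing else differs between the two reactions.

Which bonds change? As drawn, H1-C7 and H6-O9 form, while H1-C1 and O6-H6 break. Where does the varied group sit? On C7 itself, an atom that gains a bond to the former H1.

So what should this change do? The forecaster reasoned that negative charge would build on the carbonyl fragment as H1 reached C7. It reasoned that groups pulling electron density out of the carbonyl would ease that transfer. The forecaster expected the pentafluorophenyl ring to withdraw density and leave C7 a better acceptor of H1. It expected the 3-furyl ring to donate into the carbonyl and leave C7 a poorer acceptor. The forecaster concluded that the pentafluorophenyl member would have the lower barrier, and it guessed the size of the gap as well.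

What follows is electronic energy at ωB97M-V/def2-TZVP on geometries from B3LYP-D3(BJ)/def2-SVP in the gas phase, with each barrier counted from the separated molecules, wherever nothing else is named. The blind forecast that the pentafluorophenyl member would have the lower barrier holds: the barrier in electronic energy above the separated molecules at ωB97M-V/def2-TZVP//B3LYP-D3(BJ)/def2-SVP in the gas phase for the 3-furyl member, 35.3 kcal/mol, is higher than that for the pentafluorophenyl member, 33.9 kcal/mol. As for the size, the blind forecast of 3.0 kcal/mol for the gap by which the pentafluorophenyl member would lie below the other, both barriers taken in electronic energy above the separated molecules at ωB97M-V/def2-TZVP//B3LYP-D3(BJ)/def2-SVP in the gas phase, came out 1.6 kcal/mol too large, which counts as a hit. Put the two members side by side and the barrier in electronic energy above the separated molecules at ωB97M-V/def2-TZVP//B3LYP-D3(BJ)/def2-SVP in the gas phase of the pentafluorophenyl member lies 1.4 kcal/mol below that of the 3-furyl member.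

Now look inside the two transition states. The bond orders are of Wiberg's kind, in the IAO basis, at B3LYP-D3(BJ)/def2-SVP. Begin at C7, where the varied group sits. The bond to ask about there is H1-C7, and its partner in the same transfer is H1-C1. At the transition state of the pentafluorophenyl member, H1-C1 and H1-C7 are about equally far along, and at the transition state of the 3-furyl member, H1-C1 and H1-C7 are about equally far along.

Then take H6, passing from O6 to O9. H6-O9 and O6-H6 are about equally far along at the transition state of the pentafluorophenyl member, and at the transition state of the 3-furyl member, H6-O9 and O6-H6 are about equally far along. How do the two transfers stand against each other in the furan case? At the transition state of the 3-furyl member, H1-C7 is less advanced than H6-O9.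

What do you see across the pair, bond by bond? The two members are about the same in the mean share of their change in bond order that the four forming and breaking bonds have made, the share of its change in bond order that H1-C7 has made, the share of its change in bond order that H6-O9 has made, the share of its change in bond order that H1-C1 has made, the share of its change in bond order that O6-H6 has made and the synchronicity, all at the transition state. And where on the path do the saddle points sit? The transition state is central in both members.

Where does the step end? The reaction energy in electronic energy between the separate, relaxed molecules of the two sides at ωB97M-V/def2-TZVP//B3LYP-D3(BJ)/def2-SVP in the gas phase for the 3-furyl member, 14.8 kcal/mol, is higher than that for the pentafluorophenyl member, 7.7 kcal/mol.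

Finally, go to the method that supplied the geometries, where the barrier in electronic energy above the separated molecules at B3LYP-D3(BJ)/def2-SVP in the gas phase for the 3-furyl member, 26.3 kcal/mol, is higher than that for the pentafluorophenyl member, 23.9 kcal/mol.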